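The ring of reacting atoms at the saddle point of `COC/[CH:3]=[CH:5]/[CH:1]=[CH2:2].CO/[CH:6]=[CH:9]/C#N>>COC[C@H:3]1[CH:5]=[CH:1][CH2:2][C@@H:6](OC)[C@@H:9]1C#N` has six atoms: C2, C1, C5 and C3 from the chain with the methoxymethyl group on C3, then C9 with its cyano group and C6 with its methoxy group. The transition state is exo, with the cyano group as the reference.

Which bonds change around this ring? As drawn, C2-C6 and C3-C9 form. C1-C5 rises to a double bond, while C2-C1, C5-C3 and C6-C9 each drop to a single bond. As drawn, from left to right, this step is a Diels-Alder reaction.

Where do the structures come from? The saddle point and the minima on both sides were optimised at B3LYP-D3(BJ)/def2-SVP. Every other level in this text is a single point on those geometries.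

How high is the barrier at the geometry's own level, and what is the reaction energy there? Energies are given in electronic energy at B3LYP-D3(BJ)/def2-SVP in the gas phase and a barrier is counted from the separated molecules, unless something else is named. In the calculation the step has a 16.8 kcal/mol barrier at B3LYP-D3(BJ)/def2-SVP in the gas phase, in electronic energy, above the separated molecules. Its two sides are separated by a reaction energy of -39.4 kcal/mol at B3LYP-D3(BJ)/def2-SVP in the gas phase, in electronic energy, between the separate, relaxed molecules of the two sides.

What does M06-2X/def2-TZVP give for the two quantities? Computed on these geometries, the step has a 22.4 kcal/mol barrier at M06-2X/def2-TZVP//B3LYP-D3(BJ)/def2-SVP in the gas phase, in electronic energy, above the separated molecules. The two sides now stand apart by a reaction energy of -39.1 kcal/mol at M06-2X/def2-TZVP//B3LYP-D3(BJ)/def2-SVP in the gas phase, in electronic energy, between the separate, relaxed molecules of the two sides. With B3LYP-D3(BJ)/def2-SVP as the reference, M06-2X/def2-TZVP//B3LYP-D3(BJ)/def2-SVP gives a barrier, counted from the separated molecules, that is 5.6 kcal/mol higher, in electronic energy in the gas phase.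

The next question goes to ωB97M-V/def2-TZVP, which carries the same basis set under another name of functional. What are its values? This level assigns the step a 23.0 kcal/mol barrier at ωB97M-V/def2-TZVP//B3LYP-D3(BJ)/def2-SVP in the gas phase, in electronic energy, above the separated molecules. For the two sides it yields a reaction energy of -42.0 kcal/mol at ωB97M-V/def2-TZVP//B3LYP-D3(BJ)/def2-SVP in the gas phase, in electronic energy, between the separate, relaxed molecules of the two sides. With B3LYP-D3(BJ)/def2-SVP as the reference, ωB97M-V/def2-TZVP//B3LYP-D3(BJ)/def2-SVP gives a barrier, counted from the separated molecules, that is 6.2 kcal/mol higher, in electronic energy in the gas phase.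

One level remains, ωB97X-D/def2-SVP, whose basis set is that of the geometry's own level. What does it give? The step comes out with a 20.5 kcal/mol barrier at ωB97X-D/def2-SVP//B3LYP-D3(BJ)/def2-SVP in the gas phase, in electronic energy, above the separated molecules. Between the two sides the calculation places a reaction energy of -47.3 kcal/mol at ωB97X-D/def2-SVP//B3LYP-D3(BJ)/def2-SVP in the gas phase, in electronic energy, between the separate, relaxed molecules of the two sides. With B3LYP-D3(BJ)/def2-SVP as the reference, ωB97X-D/def2-SVP//B3LYP-D3(BJ)/def2-SVP gives a barrier, counted from the separated molecules, that is 3.7 kcal/mol higher, in electronic energy in the gas phase.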